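`C[CH:7]=[N+:5]=[N-:8].C[C:4](C)=[CH:1]C1CCC1`

Two bonds to make, C7-C4 and N8-C1, and I write the step out to see them: `C[CH:7]=[N+:5]=[N-:8].C[C:4](C)=[CH:1]C1CCC1>>C[C@H:7]1[N:5]=[N:8][C@H:1](C2CCC2)[C:4]1(C)C`.

I read the left side. C7 carries one methyl group and is bonded to N5, and N5 to N8. C4 carries two methyl groups, C1 carries the cyclobutyl ring, and C4 and C1 share the double bond. C7-N5 drops to a single bond. C4-C1 drops to a single bond. I count no bond that breaks as drawn. C7, N5, N8, C1 and C4 end up in a five-membered ring. The step drawn here, read from left to right, is a 1,3-dipolar cycloaddition of a diazo compound to an alkene.

Now I fix the structures. The saddle point and the minima on both sides are optimised at B3LYP-D3(BJ)/def2-SVP in the gas phase. At the saddle point the reacting atoms form a ring of five atoms. The other levels are single points on those same structures. I have three questions, and I take them in turn. How much does the barrier change when I keep the structures and swap the level? How high is the barrier at each level? What is the reaction energy at each level?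

I commit to a convention now. From here on, unless the sentence names something else, read every energy as electronic energy at B3LYP-D3(BJ)/def2-SVP in the gas phase and every barrier as measured from the separated molecules.

The shift comes first. Going from B3LYP-D3(BJ)/def2-SVP to ωB97M-V/def2-TZVP//B3LYP-D3(BJ)/def2-SVP, in electronic energy in the gas phase, raises the barrier, counted from the separated molecules, by 3.6 kcal/mol.

I write that down, and only then go to the barriers. For the geometry's own level, the calculation gives a 14.2 kcal/mol barrier at B3LYP-D3(BJ)/def2-SVP in the gas phase, in electronic energy, above the separated molecules. With the same functional and the other basis set, I put down a 13.1 kcal/mol barrier at B3LYP-D3(BJ)/6-31G(d)//B3LYP-D3(BJ)/def2-SVP in the gas phase, in electronic energy, above the separated molecules. The remaining level, with its own functional and basis set, comes out with a 17.8 kcal/mol barrier at ωB97M-V/def2-TZVP//B3LYP-D3(BJ)/def2-SVP in the gas phase, in electronic energy, above the separated molecules.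

Now the reaction energies, in the same order of levels. For the geometry's own level, the computed value is a -32.8 kcal/mol reaction energy at B3LYP-D3(BJ)/def2-SVP in the gas phase, in electronic energy, between the separate, relaxed molecules of the two sides. Next I put down a -35.9 kcal/mol reaction energy at B3LYP-D3(BJ)/6-31G(d)//B3LYP-D3(BJ)/def2-SVP in the gas phase, in electronic energy, between the separate, relaxed molecules of the two sides. The remaining level closes my list with a -40.2 kcal/mol reaction energy at ωB97M-V/def2-TZVP//B3LYP-D3(BJ)/def2-SVP in the gas phase, in electronic energy, between the separate, relaxed molecules of the two sides.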